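`CO[C-:8]([CH:2]=[CH2:6])[N+:4]#[C:7]C>>CO[C:8]1=[CH:2][CH2:6][C:7](C)=[N:4]1`

`C[C:7]#[N+:4][C-:8](F)[CH:2]=[CH2:6]>>C[C:7]1=[N:4][C:8](F)=[CH:2][CH2:6]1`

The two reactions drawn here belong to one class: read from left to right, each is a 1,5-electrocyclisation of a C-vinyl nitrile ylide.

The skeleton is the same in the methoxy member and the fluoro member: a vinyl group, C2 double-bonded to C6, sits on the negatively charged C8; C8 is bonded to the positively charged N4; and N4 is triple-bonded to C7, which carries a methyl group. In both reactions C7-C6 forms, and no bond breaks. C8-C2 rises to a double bond, N4-C7 drops to a double bond, and C2-C6 drops to a single bond. The one group that changes stands on C8: a methoxy group, bonded through its oxygen, in the methoxy member, and a fluorine atom in the fluoro member. C8 is neither end of the new bond; it sits next to C2 and N4, which are the neighbours of C6 and C7. Each product is a neutral five-membered ring of four carbons and one nitrogen, with one carbon-carbon double bond and one carbon-nitrogen double bond.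

The kind of energy and the medium stay the same throughout: electronic energy, in the gas phase; each structure is the one optimised at B3LYP-D3(BJ)/def2-SVP, whatever the level of its energy; the two barriers have the same kind of zero: the reactant at its lowest located minimum; no lower barrier is named where the two lie within 1.0 kcal/mol. At B3LYP-D3(BJ)/def2-SVP the barrier is 10.1 kcal/mol for the methoxy member and 11.6 kcal/mol for the fluoro member; between the two lies a gap of 1.5 kcal/mol, the methoxy member being the lower. For the methoxy member the barrier at ωB97M-V/def2-TZVP is 7.8 kcal/mol, for the fluoro member it is 8.7 kcal/mol; the gap, 0.9 kcal/mol, is too close to call. The change from B3LYP-D3(BJ)/def2-SVP to ωB97M-V/def2-TZVP moves the methoxy member's barrier by -2.3 kcal/mol and the fluoro member's by -2.9 kcal/mol; with its sign, as the fluoro member's barrier less the methoxy member's, the gap reads +1.5 kcal/mol and then +0.9 kcal/mol: a move of 0.6 kcal/mol. Across 112 counted pairs of 98 reactions in this class, barriers move by 2.3 kcal/mol in the median, gaps by 0.4 kcal/mol, each taken without its sign; in eight of ten pairs the gap moves by 0.8 kcal/mol at most; where the gap is called at B3LYP-D3(BJ)/def2-SVP, in 57 pairs, the order holds at ωB97M-V/def2-TZVP in 44, turns in none and is too close to call in 13; this pair is among those counted. As for a further pair of this class, the gap at B3LYP-D3(BJ)/def2-SVP carries over to ωB97M-V/def2-TZVP as it is, within 0.8 kcal/mol in eight cases of ten; a barrier by itself moves by 2.3 kcal/mol in the median, at least twice as far as a gap (0.4 kcal/mol); none of these numbers says how accurate either level is. The gap of this pair moves by 0.6 kcal/mol, which lies within the 0.8 kcal/mol that covers eight cases of ten; the order of the two is called at B3LYP-D3(BJ)/def2-SVP and too close to call at ωB97M-V/def2-TZVP.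

How often such an estimate holds was counted on some computed cases of the class; for further cases it may hold less often.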